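`C[BH-:7](C)[N+:6](c1cccc(Cl)c1)=[CH2:4]>>C[B:7](C)[N:6](c1cccc(Cl)c1)[CH3:4]`

`Cc1ccc([N+:6]([BH-:7](C)C)=[CH2:4])cc1>>Cc1ccc([N:6]([B:7](C)C)[CH3:4])cc1`

The pair shown is made of two reactions of a single class: from left to right as drawn, a hydride shift from boron to carbon in the Lewis adduct of a borane and an imine each time.

The single change between the two structures is the ring on N6: a 3-chlorophenyl group in the 3-chlorophenyl member, a 4-methylphenyl group in the 4-methylphenyl member. In the 3-chlorophenyl member a chlorine atom stands meta to the ring carbon bonded to N6; in the 4-methylphenyl member a methyl group stands para to that carbon. On the left-hand side of each reaction, N6 bears a formal positive charge and is joined by a double bond to the methylene carbon C4 and by a single bond to B7. B7 bears a formal negative charge, two methyl groups and the hydrogen H7. On the right-hand side, N6 and B7 carry no formal charge, C4 is a methyl carbon with the former H7 as one of its three hydrogens, and B7 has three bonds. The H7-C4 bond is new on the right-hand side and the B7-H7 bond is lost, while C4-N6 drops to a single bond. These changes are the same in both reactions. On both sides the ring stands on N6, an atom whose bonds change, while the chlorine atom and the methyl group lie further off.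

One definition serves both members: right-hand side less left-hand side, taken between the reactant and the product, each at its lowest located minimum; only the medium changes; the reaction energies stay electronic and at B3LYP-D3(BJ)/def2-SVP; which member has the lower, that is the more negative, reaction energy is said only for differences above 1.0 kcal/mol; the same structures, those optimised in the gas phase, are used in both media. For the reaction energy in the gas phase the calculation returns -37.9 kcal/mol for the 3-chlorophenyl member and -36.7 kcal/mol for the 4-methylphenyl member, so that the 3-chlorophenyl member lies 1.2 kcal/mol lower. The 3-chlorophenyl member's reaction energy in a conductor-like polarizable continuum model of acetonitrile amounts to -33.6 kcal/mol, the 4-methylphenyl member's to -32.2 kcal/mol; the two differ by 1.4 kcal/mol, with the 3-chlorophenyl member the lower. Run the 4-methylphenyl member's reaction forwards and the 3-chlorophenyl member's backwards, on paper: the energy of that exchange is the 4-methylphenyl member's reaction energy less the 3-chlorophenyl member's. The shifts from the gas phase to the conductor-like model of acetonitrile are +4.3 kcal/mol (the 3-chlorophenyl member) and +4.5 kcal/mol (the 4-methylphenyl member); that takes the difference from +1.2 kcal/mol to +1.4 kcal/mol: a change of 0.2 kcal/mol. Within the class (115 counted pairs from 80 reactions), 0.6 kcal/mol is the median size of a difference's change, 5.5 kcal/mol that of a reaction energy's shift; in eight pairs out of ten the change is 1.0 kcal/mol or less; of 79 pairs with a lower member in the gas phase, that member is still the lower in the conductor-like model of acetonitrile in 69, the other one in none, and the call is too close in 10; this pair is part of that count. For one more pair from the class, the difference in the conductor-like model of acetonitrile can be put equal to the one in the gas phase, a rule that is off by 1.0 kcal/mol or less eight times out of ten; of the 79 ranked pairs the ranking survives in 69; for a single reaction energy the median shift is 5.5 kcal/mol, two times the difference's 0.6 kcal/mol or more; the 1.0 kcal/mol reflects how the differences scatter, not how accurate the continuum model is. Held against that rule, this pair's difference changes by 0.2 kcal/mol, within the rule's 1.0 kcal/mol; in the gas phase as in the conductor-like model of acetonitrile, the lower reaction energy belongs to the 3-chlorophenyl member.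

How often such an estimate holds was counted on some computed cases of the class; for further cases it may hold less often.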